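Start with what stands at the reacting atoms; you can read all of it off the drawing: `C/[N:9]=[N+:8](\C)[N-:6]C(=O)C(F)(F)F.CCOC(=O)[C:4]#[CH:2]>>CCOC(=O)[C:4]1=[CH:2][N:9](C)[N:8](C)[N:6]1C(=O)C(F)(F)F`. The step drawn here, read from left to right, is a 1,3-dipolar cycloaddition of an azimine to an alkyne. What does the azimine carry? Its three nitrogens form a chain, N9, N8, N6, with N8 in the middle. N9 bears a methyl group and is joined to N8 by a double bond. N8 bears a methyl group of its own and the formal positive charge. N6 bears the formal negative charge and a trifluoroacetyl group: a carbonyl carbon joined to N6, with a trifluoromethyl group on that carbon.

And the alkyne? It is a terminal one. C2 bears a hydrogen beside its triple bond to C4. C4 bears the carbonyl carbon of an ethyl ester group. The two ends of the triple bond therefore differ: one has the hydrogen, the other the ester.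

Which atoms meet? Read the product. N9-C2 forms, and N6-C4 forms. The two new bonds join the end nitrogens of the chain to the two alkyne carbons: the methyl-bearing N9 goes to the hydrogen-bearing C2, and the acylated N6 goes to the ester-bearing C4. Does any bond break? None does. N9-N8 drops to a single bond, and C2-C4, a triple bond in the alkyne, is a double bond in the product.

Now look at the product as a whole. As drawn it has a ring of five atoms: C4, C2, N9, N8 and N6. The formal charges of the azimine are absent from it. C2 keeps its hydrogen, C4 keeps its ester group, and N6 keeps its trifluoroacetyl group, with C4 and N6 now bonded neighbours. N9 and N8 are neighbours as well, with a methyl group on each.

At the saddle point the reacting atoms form a ring of five atoms. The path was traced from there down to both ends. How far have the two new bonds come at that point, and where does this step stand among its like?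

Energies are electronic, at B3LYP-D3(BJ)/def2-SVP in the gas phase, counted from the complex of the two partners; how far a bond has come means the share made of its change in Wiberg bond order between the path's two ends. The step has a barrier of 13.9 kcal/mol and a reaction energy of -58.0 kcal/mol. The saddle point has N9-C2 at 1.99 Å (bond order 0.41) and N6-C4 at 2.32 Å (bond order 0.23). At the saddle point the two forming bonds have come 29% of their way on the mean; its class, 158 steps computed alike, has a median of 30%, with eight of ten from 28% to 32%: this step lies at the lower edge of that span, within a point of its end. These steps split at their median reaction energy, -51.5 kcal/mol: the more downhill half has its saddle points at a median of 29%, the other half at 30%: within a point of each other: in this class the two halves do not part; this step is of the more downhill half. Three classes computed alike, in the order of their median reaction energies, each with that median and with the median of how far the bonds have come at its saddle points: this step's class, 158 steps: -51.5 kcal/mol, 30%; a loss of carbon dioxide from a beta-lactone ([2+2] cycloreversion to an alkene), 142 steps: -14.7 kcal/mol, 59%; a 1,3-shift of a silyl group from nitrogen to oxygen, 46 steps: +9.2 kcal/mol, 51%. On a next step of this step's class allow for 2 points to either side of the class's median: eight of ten or more of its steps lie within that.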